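`[CH2:3]=[CH:1][CH:4]=[CH2:5].C1CC1[CH:7]=[O:8]`

Two bonds have to be made in this step, C3-C7 and C5-O8, and none has to be broken outright. The diene `[CH2:3]=[CH:1][CH:4]=[CH2:5]` offers its two methylene ends, C3 and C5; the aldehyde `[O:8]=[CH:7]C1CC1`, which carries a cyclopropyl group on C7, offers its carbonyl group. In the labelled form the step is `[CH2:3]=[CH:1][CH:4]=[CH2:5].C1CC1[CH:7]=[O:8]>>C1CC1[C@@H:7]1[CH2:3][CH:1]=[CH:4][CH2:5][O:8]1`. As drawn, C3-C1 drops to a single bond, C4-C5 drops to a single bond, C7-O8 drops to a single bond, and C1-C4 rises to a double bond. The product `[CH:4]1=[CH:1][CH2:3][C@@H:7](C2CC2)[O:8][CH2:5]1` is a six-membered ring with one oxygen atom, and the cyclopropyl group stays untouched on C7.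

At the saddle point the reacting atoms form a ring of six atoms, in the endo arrangement. That saddle point and the minima on both sides were optimised at B3LYP-D3(BJ)/def2-SVP in the gas phase; each further level is a single point on those structures. What remains open is a matter of numbers. How high is the barrier at the level of the geometry? What do the two other levels give for it? By how much does each differ from the geometry's own level?

A convention comes before any energy: what follows is electronic energy at B3LYP-D3(BJ)/def2-SVP in the gas phase wherever nothing else is named, with each barrier counted from the separated molecules. For the approach of the two molecules to the saddle point, the calculation finds a 24.4 kcal/mol barrier in electronic energy above the separated molecules at B3LYP-D3(BJ)/def2-SVP in the gas phase. The single points at the second level yield a 27.5 kcal/mol barrier in electronic energy above the separated molecules at B3LYP-D3(BJ)/def2-TZVP//B3LYP-D3(BJ)/def2-SVP in the gas phase. At the third level the result is a 24.1 kcal/mol barrier in electronic energy above the separated molecules at PBE0-D3(BJ)/def2-TZVP//B3LYP-D3(BJ)/def2-SVP in the gas phase.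

The reaction energies are a separate matter. The geometry's own level has a reaction energy of -22.6 kcal/mol in electronic energy between the separate, relaxed molecules of the two sides at B3LYP-D3(BJ)/def2-SVP in the gas phase. Next comes a reaction energy of -16.4 kcal/mol in electronic energy between the separate, relaxed molecules of the two sides at B3LYP-D3(BJ)/def2-TZVP//B3LYP-D3(BJ)/def2-SVP in the gas phase. The remaining value is a reaction energy of -26.9 kcal/mol in electronic energy between the separate, relaxed molecules of the two sides at PBE0-D3(BJ)/def2-TZVP//B3LYP-D3(BJ)/def2-SVP in the gas phase.

The shifts of the barrier are taken in the same order of levels. In electronic energy in the gas phase, the change from B3LYP-D3(BJ)/def2-SVP to B3LYP-D3(BJ)/def2-TZVP//B3LYP-D3(BJ)/def2-SVP raises the barrier, counted from the separated molecules, by 3.1 kcal/mol. In electronic energy in the gas phase, the change from B3LYP-D3(BJ)/def2-SVP to PBE0-D3(BJ)/def2-TZVP//B3LYP-D3(BJ)/def2-SVP moves the barrier, counted from the separated molecules, by 0.4 kcal/mol, which counts as about the same.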